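Student: How does the oxygen on sulfur get across to the terminal carbon in this molecule, and what does the move cost?

Tutor: Let us aim at one pointed question: at the transition state, which has come further, the new carbon-oxygen bond or the breaking carbon-sulfur bond? Start with the drawing, `CC(=O)N(C)[C:9](=[CH2:1])[CH2:8][S@@:2](C)=[O:4]>>CC(=O)N(C)[C:9]([CH2:1][O:4][S:2]C)=[CH2:8]`.

The step drawn here, read from left to right, is a [2,3]-sigmatropic rearrangement of an allylic sulfoxide or selenoxide (the Mislow-Evans type).

Now read the labels. In the reactant, C9 carries a nitrogen that bears a methyl group and an acetyl group. C9 is double-bonded to the methylene end C1 and single-bonded to C8, and C8 holds S2, which bears a methyl group and O4. In the product, O4 sits between C1 and S2, and the double bond lies between C9 and C8. So C1-O4 forms and C8-S2 breaks. C9-C8 rises to a double bond, C1-C9 drops to a single bond, and S2-O4 drops to a single bond. At the transition state, C1, C9, C8, S2 and O4 form a ring of five atoms.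

How far apart are the reacting atoms in that ring? The optimised structure has C1-O4 at 2.04 Å and C8-S2 at 2.51 Å at the transition state. For comparison, the starting structure has a C8-S2 distance of 1.90 Å at the reactant end of the path, and the final one has a C1-O4 distance of 1.43 Å at the product end of the path.

To judge how far each bond has come, we need a yardstick: the charges are IAO charges and the bond orders are of Wiberg's kind, in the IAO basis, at B3LYP-D3(BJ)/def2-SVP. C1-O4 has made 40% of its change in bond order at the transition state, and C8-S2 has made 59% of its change in bond order. That settles our opening question: at the transition state, C8-S2 is further along than C1-O4. The carbon frame at this point shows C9-C8 with a bond order of 1.44 at the transition state and C1-C9 with a bond order of 1.40.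

Where does this point lie between the two ends? On average the two forming and breaking bonds stand at 49% of their change in bond order, and the transition state is central. Does anything stop along the way as an intermediate? The path runs in one stage.

What happens to the charges on sulfur and oxygen on the way up? The calculation has S2 with a charge of 1.02 e at the reactant end of the path and S2 with a charge of 0.64 e at the transition state. Beside these stand O4 with a charge of -0.86 e at the reactant end of the path and O4 with a charge of -0.68 e at the transition state.

Now your second question, the cost. Unless something else is named, an energy here is an electronic energy at ωB97X-D/def2-SVP on geometries from B3LYP-D3(BJ)/def2-SVP in the gas phase, and a barrier is counted from the minimum at the reactant end of the path. For this step the calculation gives a barrier in electronic energy above the minimum at the reactant end of the path at ωB97X-D/def2-SVP//B3LYP-D3(BJ)/def2-SVP in the gas phase that comes to 19.9 kcal/mol. And where does the step end? It closes with a -9.6 kcal/mol reaction energy in electronic energy between the minima at the two ends of the path at ωB97X-D/def2-SVP//B3LYP-D3(BJ)/def2-SVP in the gas phase. Oxidised sulfur needs a larger basis than def2-SVP. On the same geometries the more reliable ωB97M-V/def2-TZVP gives this step a barrier of 26.2 kcal/mol and a reaction energy of +1.4 kcal/mol. In solution an allylic sulfoxide is as a rule more stable than its sulfenate, so that rearrangement usually runs slightly uphill.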